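`CC[N:9]=[N+:6]=[N-:2].COC(=O)CC[C:7]#[CH:8]>>CC[n:9]1[n:6][n:2][cH:8][c:7]1CCC(=O)OC`

`CC[N:9]=[N+:6]=[N-:2].c1ccc(C[C:7]#[CH:8])nc1>>CC[n:9]1[n:6][n:2][cH:8][c:7]1Cc1ccccn1`

The two reactions drawn here belong to one class: read from left to right, each is a 1,3-dipolar cycloaddition of an azide to an alkyne.

In both reactions the azide is ethyl azide, a chain of three nitrogens, N9, N6 and N2, with the ethyl group on N9. Both alkynes are terminal: C8 carries a hydrogen, C7 carries a methylene carbon, and the triple bond C7-C8 joins the two. The bond-making is shared as well. Two bonds form, N9-C7 and N2-C8, and the triple bond C7-C8 becomes a ring bond. Nothing leaves, so every atom of both starting molecules ends up in the product.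

What differs is one group. It stands on the methylene carbon attached to C7, one atom out from the reacting carbon. In the (methoxycarbonyl)methyl member it is a second methylene carrying a methyl ester; in the 2-pyridyl member it is a pyridine ring, joined through the carbon beside its ring nitrogen. The products are triazoles, rings of five atoms: N9, N6, N2, C8 and C7. Each has the ethyl group on N9, the hydrogen on C8, and on C7 the methylene carbon with its group.

Two barriers that lie 1.0 kcal/mol or less apart count as too close to call; the numbers compared are electronic energies in the gas phase; either member's barrier starts from the separated molecules; both levels use one set of geometries, optimised at B3LYP-D3(BJ)/def2-SVP.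

For the (methoxycarbonyl)methyl member the barrier at B3LYP/def2-SVP is 19.6 kcal/mol, for the 2-pyridyl member it is 19.8 kcal/mol; the gap, 0.2 kcal/mol, is too close to call.

At B3LYP-D3(BJ)/def2-SVP the barrier is 12.6 kcal/mol for the (methoxycarbonyl)methyl member and 10.9 kcal/mol for the 2-pyridyl member, a gap of 1.7 kcal/mol with the 2-pyridyl member as the lower.

With the change of level the (methoxycarbonyl)methyl member's barrier moves by -7.0 kcal/mol and the 2-pyridyl member's by -8.9 kcal/mol; taken as the 2-pyridyl member's barrier less the (methoxycarbonyl)methyl member's, the gap is +0.2 kcal/mol at B3LYP/def2-SVP and -1.7 kcal/mol at B3LYP-D3(BJ)/def2-SVP, a move of 1.9 kcal/mol.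

Across 420 counted pairs of 327 reactions in this class, a gap moves by 0.6 kcal/mol in the median where a barrier moves by 6.4 kcal/mol (sizes alone), and by 1.4 kcal/mol or less in eight pairs of ten; the order that is called at B3LYP/def2-SVP, in 213 pairs, stands at B3LYP-D3(BJ)/def2-SVP in 163, is turned round in 7 and is too close to call in 43; this pair is one of those counted.

If a further pair of this class is in question, what the gap is at B3LYP/def2-SVP serves as the estimate at B3LYP-D3(BJ)/def2-SVP, and eight of ten stay within 1.4 kcal/mol of that; the barriers themselves move at least twice as far: 6.4 kcal/mol in the median against 0.6 kcal/mol; how true either level is lies outside these numbers.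

The gap of this pair moves by 1.9 kcal/mol, which lies beyond the 1.4 kcal/mol that covers eight cases of ten; and an order that cannot be called at B3LYP/def2-SVP is called at B3LYP-D3(BJ)/def2-SVP: the lower barrier is the 2-pyridyl member's.

How often such an estimate holds was counted on some computed cases of the class; for further cases it may hold less often.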